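`COC(=O)C[C:8]1=[C:5](C(F)(F)F)[N:6](C)[C:1](=[O:2])[C:7]1=O>>COC(=O)C[C:8](/[C:5](C(F)(F)F)=[N:6]/C)=[C:7]=O.[C-:1]#[O+:2]`

`CC(=O)N(C)[C:8]1=[C:5](C(F)(F)F)[N:6](C)[C:1](=[O:2])[C:7]1=O>>CC(=O)N(C)[C:8](/[C:5](C(F)(F)F)=[N:6]/C)=[C:7]=O.[C-:1]#[O+:2]`

The two reactions shown share their class: either one, taken from left to right as drawn, is a loss of carbon monoxide from a pyrrole-2,3-dione to an imidoylketene.

The two reactions differ at one atom: C8 carries a (methoxycarbonyl)methyl group in the (methoxycarbonyl)methyl member, joined through its methylene carbon, and an acetyl(methyl)amino group in the acetyl(methyl)amino member, joined through its nitrogen. On the left-hand side of each reaction stands one molecule, a five-membered ring of C1, C7, C8, C5 and N6, with carbonyl groups on the neighbouring atoms C1 and C7 and a double bond between C8 and C5. On the right-hand side stand two molecules: an open-chain imidoylketene and carbon monoxide. In both members N6-C1 and C1-C7 are gone, so the ring is open, and C1 and O2 stand apart as carbon monoxide, where C1-O2 is a triple bond. No bond joins atoms that were unconnected on the left. N6-C5 rises to a double bond, C7-C8 rises to a double bond, and C8-C5 drops to a single bond. On the left-hand side the changed group sits on C8, itself an atom whose bonds change, next to C7 and C5, and two bonds away from C1 and N6. On the right-hand side it sits on the same atom, now the substituted ketene carbon, between C7 and C5.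

Two reaction energies within 1.0 kcal/mol of each other are too close to call; otherwise the more negative one is named as the lower; the structures of reactants and products were optimised once, at B3LYP-D3(BJ)/def2-SVP, and their harmonic frequencies come from that level too; the level B3LYP-D3(BJ)/def2-SVP and the gas phase are common to the four reaction energies; either member's reaction energy is a difference between the separate, relaxed molecules of the two sides: right-hand side less left-hand side; the zero-point-corrected energy of a molecule is its electronic energy together with what its harmonic vibrations hold at absolute zero.

In electronic energy the reaction energy of the (methoxycarbonyl)methyl member is 40.8 kcal/mol and that of the acetyl(methyl)amino member 39.7 kcal/mol; the two differ by 1.1 kcal/mol, with the acetyl(methyl)amino member the lower.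

The (methoxycarbonyl)methyl member's reaction energy in the zero-point-corrected energy amounts to 36.3 kcal/mol, the acetyl(methyl)amino member's to 34.9 kcal/mol, so that the acetyl(methyl)amino member lies 1.4 kcal/mol lower.

The difference, the acetyl(methyl)amino member's reaction energy less the (methoxycarbonyl)methyl member's, is itself a reaction energy: that of a formal exchange, the acetyl(methyl)amino member's reaction run forwards and the (methoxycarbonyl)methyl member's run backwards.

From electronic energy to the zero-point-corrected energy, -4.5 kcal/mol is the shift of the (methoxycarbonyl)methyl member's reaction energy and -4.8 kcal/mol that of the acetyl(methyl)amino member's; the difference between the two changes by 0.3 kcal/mol, from -1.1 kcal/mol to -1.4 kcal/mol.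

For 202 pairs from 139 reactions of the class, 0.1 kcal/mol is the median size of a difference's change, 4.8 kcal/mol that of a reaction energy's shift; in eight pairs out of ten the change is 0.2 kcal/mol or less; a lower member is named in electronic energy in 150 pairs; in the zero-point-corrected energy that member stays lower in 149, gives way in none, and the call is too close in 1; this pair was itself counted.

Given a further pair from this class, estimate the difference in the zero-point-corrected energy by the one in electronic energy; eight times out of ten the two lie within 0.2 kcal/mol; the ranking is kept in 149 of 150 ranked pairs; the 0.1 kcal/mol of a difference compares with 4.8 kcal/mol for a reaction energy on its own: at least double; the 0.2 kcal/mol reflects how the differences scatter, not how accurate the harmonic treatment is.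

For this pair the rule is off by 0.3 kcal/mol, a miss outside the 0.2 kcal/mol that covers eight pairs in ten; the ranking is the same both times: the acetyl(methyl)amino member lies lower in electronic energy and in the zero-point-corrected energy.

How often such an estimate holds was counted on some computed cases of the class; for further cases it may hold less often.

The electronic reaction energies are better taken from ωB97M-V/def2-TZVP, which on the same geometries gives +30.5 kcal/mol for the (methoxycarbonyl)methyl member and +30.1 kcal/mol for the acetyl(methyl)amino member.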